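Which bonds have to change in `C[C@@H:5]1[O:2][CH:6]=[C:1]1OC(F)(F)F>>C/[CH:5]=[C:1](\OC(F)(F)F)[CH:6]=[O:2]`? O2-C5 breaks, and the four-membered ring of the reactant is open in the product. O2-C6 rises to a double bond. C1-C5 rises to a double bond. C6-C1 drops to a single bond. As drawn, from left to right, this step is a four-electron ring opening of a 2H-oxete.

What sits on the reacting atoms? C5 carries a methyl group and a hydrogen, C6 carries a hydrogen, and C1 carries the trifluoromethoxy group through its oxygen.

That leaves several things to be known. How stretched is O2-C5 at the saddle point? Have the other three bonds moved by then, or does O2-C5 go alone? Is there any stop on the way to the product? Does charge collect on O2 as its bond to C5 breaks? And what does the whole change cost?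

Bond orders and charges need a definition before they can be used: charges are IAO charges and bond orders are Wiberg bond orders in the IAO basis, at B3LYP-D3(BJ)/def2-SVP. The breaking bond starts with O2-C5 measuring 1.48 Å at the reactant end of the path and reaches O2-C5 measuring 1.97 Å at the transition state. How much of the bond remains at that geometry? The optimised structure has a bond order of 0.54 for O2-C5, and O2-C5 stands at 43% of its change in bond order. What of the other three bonds? The saddle point carries a bond order of 1.35 for O2-C6, a bond order of 1.19 for C1-C5 and a bond order of 1.50 for C6-C1.

Is this structure really the only saddle between the two ends, and where does it stand? The path runs in one stage, and the transition state is central. The structure has a single imaginary frequency of 583i cm-1.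

Now the question about charge, which needs both ends of the comparison for each atom. O2 goes from -0.37 e on O2 at the reactant end of the path to -0.41 e on O2 at the transition state. C5 goes from 0.11 e on C5 at the reactant end of the path to 0.09 e on C5 at the transition state.

Only now can the cost be asked for, and a convention comes with it: what follows is electronic energy at ωB97M-V/def2-TZVP on geometries from B3LYP-D3(BJ)/def2-SVP in the gas phase wherever nothing else is named, with each barrier counted from the reactant at its lowest located minimum. How high is the climb? The step has a 25.8 kcal/mol barrier in electronic energy above the reactant at its lowest located minimum at ωB97M-V/def2-TZVP//B3LYP-D3(BJ)/def2-SVP in the gas phase. Does a surrounding medium alter that picture? Going from the gas phase to a conductor-like polarizable continuum model of acetonitrile at B3LYP-D3(BJ)/def2-SVP, in electronic energy, lowers the barrier, counted from the reactant at its lowest located minimum, by 1.5 kcal/mol. Going from the gas phase to a conductor-like polarizable continuum model of toluene at B3LYP-D3(BJ)/def2-SVP, in electronic energy, moves the barrier, counted from the reactant at its lowest located minimum, by 0.8 kcal/mol, which counts as about the same.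

One thing remains to be known: where does the step end? The open product stands at a reaction energy in electronic energy between the separate, relaxed molecules of the two sides at ωB97M-V/def2-TZVP//B3LYP-D3(BJ)/def2-SVP in the gas phase that comes to -27.8 kcal/mol.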